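For the step `CCC1=[C:9](C(=O)OC)[C@H:10]2[N:7]=[N:8][C@:5]1(C)[N:6]=[N:3]2>>CCc1[c:5](C)[n:8][n:7][cH:10][c:9]1C(=O)OC.[N:3]#[N:6]`, how high is the barrier at each of the four levels of theory, and how far does each number lie from the level of the geometry?

The reactant as drawn is a bicycle with two bridgehead carbons, C5 and C10, joined by three bridges of two atoms each: N6 and N3, N8 and N7, and a carbon-carbon double bond. C5 carries a methyl group, and its neighbour in the carbon bridge carries an ethyl group. C10 carries one hydrogen, and its neighbour in that bridge, C9, carries the methyl ester group. Each bridgehead holds one nitrogen of each nitrogen bridge: C5 holds N6 and N8, C10 holds N3 and N7.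

The product side shows where these atoms go. C5-N6 and N3-C10 break, and N6 and N3 leave as dinitrogen; N6-N3 is drawn double on the left and triple on the right. What remains is a six-membered ring of four carbons and two adjacent nitrogens, with the methyl, ethyl and ester groups on neighbouring carbons and the hydrogen still on C10.

As drawn, from left to right, this step is a retro-Diels-Alder loss of dinitrogen from the bicyclic adduct of an azine and an alkyne.

The saddle point and the minima on both sides were optimised at B3LYP-D3(BJ)/def2-SVP, and every other level is a single point on those geometries. Three things are open. How high is the barrier at the level of the geometry? What do the other levels give for it? How far does each of them lie from that level?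

The level is B3LYP-D3(BJ)/def2-SVP in the gas phase and the energies are given in electronic energy, unless something else is named; a barrier is counted from the reactant at its lowest located minimum. The calculation assigns the step a barrier of 1.3 kcal/mol in electronic energy above the reactant at its lowest located minimum at B3LYP-D3(BJ)/def2-SVP in the gas phase. Next in line stands a barrier of 1.3 kcal/mol in electronic energy above the reactant at its lowest located minimum at B3LYP/def2-SVP//B3LYP-D3(BJ)/def2-SVP in the gas phase. The third level yields a barrier of 2.7 kcal/mol in electronic energy above the reactant at its lowest located minimum at PBE0-D3(BJ)/def2-SVP//B3LYP-D3(BJ)/def2-SVP in the gas phase. The list of barriers closes with a barrier of 2.2 kcal/mol in electronic energy above the reactant at its lowest located minimum at ωB97M-V/def2-TZVP//B3LYP-D3(BJ)/def2-SVP in the gas phase.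

What do the two sides of the step come to, with the bicycle on one side and the ring and dinitrogen on the other? At the level of the geometry the answer is a reaction energy of -55.0 kcal/mol in electronic energy between the separate, relaxed molecules of the two sides at B3LYP-D3(BJ)/def2-SVP in the gas phase. Beside it stands a reaction energy of -60.2 kcal/mol in electronic energy between the separate, relaxed molecules of the two sides at B3LYP/def2-SVP//B3LYP-D3(BJ)/def2-SVP in the gas phase. The third entry is a reaction energy of -47.5 kcal/mol in electronic energy between the separate, relaxed molecules of the two sides at PBE0-D3(BJ)/def2-SVP//B3LYP-D3(BJ)/def2-SVP in the gas phase. The fourth entry is a reaction energy of -57.8 kcal/mol in electronic energy between the separate, relaxed molecules of the two sides at ωB97M-V/def2-TZVP//B3LYP-D3(BJ)/def2-SVP in the gas phase.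

How far, then, do the barriers lie from the level of the geometry? For the dispersion term, at B3LYP-D3(BJ)/def2-SVP, in electronic energy, the D3(BJ) dispersion term moves the barrier, counted from the reactant at its lowest located minimum, by 0.0 kcal/mol, which counts as about the same. Turning to the third level, going from B3LYP-D3(BJ)/def2-SVP to PBE0-D3(BJ)/def2-SVP//B3LYP-D3(BJ)/def2-SVP, in electronic energy in the gas phase, raises the barrier, counted from the reactant at its lowest located minimum, by 1.4 kcal/mol. For the remaining level, going from B3LYP-D3(BJ)/def2-SVP to ωB97M-V/def2-TZVP//B3LYP-D3(BJ)/def2-SVP, in electronic energy in the gas phase, moves the barrier, counted from the reactant at its lowest located minimum, by 0.9 kcal/mol, which counts as about the same.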